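`[F:7][C:3][F:1].O=[N+]([O-])c1ccc([C:8]#[C:4]c2ccccc2)cc1>>O=[N+]([O-])c1ccc([C:8]2=[C:4](c3ccccc3)[C:3]2([F:7])[F:1])cc1`

`[F:7][C:3][F:1].Clc1ccccc1[C:8]#[C:4]c1ccccc1>>Clc1ccccc1[C:8]1=[C:4](c2ccccc2)[C:3]1([F:7])[F:1]`

The pair shown is made of two reactions of a single class: from left to right as drawn, an addition of a singlet carbene to an alkyne (a cyclopropene forms) each time.

Single change between the two: the aryl ring on C8, which is 4-nitrophenyl in the 4-nitrophenyl member and 2-chlorophenyl in the 2-chlorophenyl member. Left-hand side of each member: two separate molecules. One is the carbene, with C3 bonded to F1 and F7 and to nothing else. The other is an alkyne, with a triple bond between C8 and C4, a phenyl ring on C4 and the changed aryl ring on C8. Right-hand side of each member: one molecule, a cyclopropene. Its ring is made of C3, C4 and C8. Two bonds form in both members: C3-C8 and C3-C4. C8-C4, a triple bond on the left, is a double bond on the right. No pair of atoms bonded on the left-hand side is apart on the right-hand side. The changed group is attached directly to C8, an atom whose bonds change: on the left C8 is an alkyne carbon, on the right a carbon of the cyclopropene ring. In the 4-nitrophenyl member the nitro group stands on the ring carbon para to the one bonded to C8. In the 2-chlorophenyl member the chlorine stands on the ring carbon next to the one bonded to C8.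

Only the medium changes; the reaction energies stay electronic and at B3LYP-D3(BJ)/def2-SVP; which member has the lower, that is the more negative, reaction energy is said only for differences above 1.0 kcal/mol; the structures of reactants and products were optimised once, in the gas phase, and both media use them; for both members the reaction energy is taken between the separate, relaxed molecules of the two sides, right-hand side less left-hand side. In the gas phase the reaction energy of the 4-nitrophenyl member is -56.6 kcal/mol and that of the 2-chlorophenyl member -57.9 kcal/mol, so that the 2-chlorophenyl member lies 1.3 kcal/mol lower. The 4-nitrophenyl member has a reaction energy of -56.9 kcal/mol in a conductor-like polarizable continuum model of toluene, the 2-chlorophenyl member one of -57.7 kcal/mol: too close to call, the difference being 0.8 kcal/mol. Subtracting the 4-nitrophenyl member's reaction energy from the 2-chlorophenyl member's gives the energy of a formal exchange: the 2-chlorophenyl member's reaction forwards, the 4-nitrophenyl member's backwards. The 4-nitrophenyl member's reaction energy shifts by -0.3 kcal/mol between the gas phase and the conductor-like model of toluene; the 2-chlorophenyl member's shifts by +0.2 kcal/mol; with its sign, the difference is -1.3 kcal/mol before and -0.8 kcal/mol after the change, 0.5 kcal/mol apart. From 135 reactions of this class 177 pairs were formed and counted: signs aside, the median is 0.3 kcal/mol for a reaction energy's shift and 0.2 kcal/mol for a difference's change, and 0.4 kcal/mol bounds the change in eight pairs out of ten; 79 pairs can be ranked in the gas phase, and in the conductor-like model of toluene the ranking is unchanged in 72, reversed in none and lost, as too close, in 7; this pair is part of that count. Looking ahead to the next pair of this class, carry the difference in the gas phase over unchanged; eight times out of ten the difference in the conductor-like model of toluene lies within 0.4 kcal/mol of that; in 72 of the 79 ranked pairs the lower member stays the same; for a single reaction energy the median shift is 0.3 kcal/mol, above the difference's 0.2 kcal/mol yet under two times that; whether the continuum model is right in itself, these counts do not say. Held against that rule, this pair's difference changes by 0.5 kcal/mol, outside the rule's 0.4 kcal/mol; the ranking that can be given in the gas phase, with the 2-chlorophenyl member lower, is too close to call in the conductor-like model of toluene.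

How often such an estimate holds was counted on some computed cases of the class; for further cases it may hold less often.

On the same geometries the more reliable ωB97M-V/def2-TZVP gives gas-phase reaction energies of -50.9 kcal/mol for the 4-nitrophenyl member and -51.6 kcal/mol for the 2-chlorophenyl member.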